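Which bonds have to be made and broken, between which labelled atoms, can be read from the reaction as drawn: `O=c1o[cH:6][cH:1][cH:2][cH:4]1.Cc1ccc([CH:3]=[CH2:7])cc1>>Cc1ccc([C@H:3]2[C@@H:4]3C(=O)O[C@@H:6]([CH:1]=[CH:2]3)[CH2:7]2)cc1`. As drawn, from left to right, this step is a Diels-Alder reaction of a 2-pyrone with an alkene.

Two bonds form, C4-C3 and C6-C7, and no bond breaks. The pyrone is a six-membered ring of five carbons and one oxygen. The ring oxygen is bonded on one side to the unlabelled carbonyl carbon and on the other to C6. From C6 the ring runs through C1 and C2 to C4, and C4 is bonded to the carbonyl carbon. Each of these four labelled carbons bears one hydrogen. The two ends of this four-carbon stretch differ: C6 carries the ring oxygen, and C4 carries the carbonyl carbon. The alkene is a styrene with a methyl group para to the vinyl group. Its two alkene carbons differ as well: C7 is a methylene end, and C3 bears one hydrogen and the para-methylphenyl group. As drawn, C4 joins the aryl-bearing C3, and C6 joins the methylene end C7. Within the pyrone, C2-C1 rises to a double bond, C4-C2 drops to a single bond and C1-C6 drops to a single bond. In the alkene, C3-C7 drops to a single bond.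

The product is a bridged bicycle in which C4 and C6 are bridgeheads, each with one hydrogen. Three two-atom bridges link them: the lactone unit, the alkene C2-C1, and C3-C7, with the aryl group on C3. C3, C4 and C6 are drawn as stereocentres.

Electronic energies in the gas phase, barriers from the separated molecules; both levels on geometries from B3LYP-D3(BJ)/def2-SVP. Between M06-2X/def2-TZVP and ωB97M-V/def2-TZVP this step's barrier moves by +0.3 kcal/mol: from 17.7 kcal/mol to 18.0 kcal/mol. For that change the class's median is 0.0 kcal/mol over 31 steps computed alike; eight of ten lie between -0.4 kcal/mol and +0.5 kcal/mol; this step lies inside that span. Between M06-2X/def2-TZVP and ωB97M-V/def2-TZVP the class's median move is small, 0.0 kcal/mol: on a next step of this class computed alike it is the allowance that counts: 0.5 kcal/mol around the barrier at M06-2X/def2-TZVP with the median added, as in eight of ten or more of these steps. For this step the sum is 17.7 kcal/mol and the barrier at ωB97M-V/def2-TZVP 18.0 kcal/mol: 0.3 kcal/mol apart, within the allowance.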